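`C[C:5](C)=[C:9](N)[C:4](N)=[O:2]`

Student: If a paper quotes a barrier for this ring closure, how far does the number depend on the level at which it was obtained?

Tutor: Start with the bonds. C5-O2 forms, and it is the one new bond of the step. Beside it, C9-C5 drops to a single bond, C4-C9 rises to a double bond, and C4-O2 drops to a single bond. You can read all of this off the labelled reaction, `C[C:5](C)=[C:9](N)[C:4](N)=[O:2]>>C[C:5]1(C)[O:2][C:4](N)=[C:9]1N`. In the open-chain reactant `C[C:5](C)=[C:9](N)[C:4](N)=[O:2]`, C5 carries two methyl groups and is doubly bonded to C9, which bears an amino group. C9 is joined to the amide carbon C4, and C4 carries the carbonyl oxygen O2. O2 is thus the end of a chain of four atoms that starts at C5, so joining the two ends closes a ring. At the saddle point the reacting atoms form a ring of four atoms, made up of C5, C9, C4 and O2.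

Before any energy comes in, we need a convention: the level is B3LYP-D3(BJ)/def2-SVP in the gas phase and the energies are given in electronic energy, unless something else is named; a barrier is counted from the minimum at the reactant end of the path. The saddle point and the minima on both sides were optimised there, and each further level is a single point on those structures.

What is open, then? What does the dispersion term do to the barrier? What does each of the two further levels do to it? And how high is the barrier at each level?

Take the shifts in turn. For the dispersion term, at B3LYP-D3(BJ)/def2-SVP, in electronic energy, the D3(BJ) dispersion term moves the barrier, counted from the minimum at the reactant end of the path, by 0.4 kcal/mol, which counts as about the same. Next, going from B3LYP-D3(BJ)/def2-SVP to M06-2X/def2-TZVP//B3LYP-D3(BJ)/def2-SVP, in electronic energy in the gas phase, moves the barrier, counted from the minimum at the reactant end of the path, by 0.8 kcal/mol, which counts as about the same. For the remaining level, going from B3LYP-D3(BJ)/def2-SVP to ωB97M-V/def2-TZVP//B3LYP-D3(BJ)/def2-SVP, in electronic energy in the gas phase, lowers the barrier, counted from the minimum at the reactant end of the path, by 2.3 kcal/mol.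

Now the barriers themselves, in the same order of levels: keeping the structures of the saddle point and of the minima on both sides as B3LYP-D3(BJ)/def2-SVP gave them, the barrier in electronic energy above the minimum at the reactant end of the path in the gas phase is 59.1 kcal/mol at B3LYP-D3(BJ)/def2-SVP, 58.7 kcal/mol at B3LYP/def2-SVP, 59.9 kcal/mol at M06-2X/def2-TZVP and 56.7 kcal/mol at ωB97M-V/def2-TZVP.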